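The forecaster could see the reaction as drawn and the bonds that change, along with the level and the medium named for the calculation; it could see no number from that calculation. The reaction as drawn is `CN(C)C(=O)[C:6]1=[C:1](Cl)[CH2:4][O:7][C:5](=O)[CH2:2]1>>CN(C)C(=O)[C:6]([C:1](Cl)=[CH2:4])=[CH2:2].O=[C:5]=[O:7]`. As drawn, from left to right, this step is a retro-hetero-Diels-Alder loss of carbon dioxide from a 3,6-dihydro-2-pyranone to a diene.

The ring of the reactant has six members. C6 bears the dimethylamide group and C1 bears the chlorine, and the double bond of the ring joins these two carbons. C5 is the carbonyl carbon of the ring ester, bonded to O7 and to C2, and O7 is linked through C4 to C1. Comparing the two sides of the reaction, C2-C5 and C4-O7 break, O7-C5 rises to a double bond, C2-C6 and C1-C4 each rise to a double bond, and C6-C1 drops to a single bond. C5 leaves with its two oxygens as carbon dioxide, and the chain C2, C6, C1, C4 remains as the diene.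

The forecaster reasoned that the barrier depended on how far the two bonds must stretch before cyclic delocalization paid for their loss. It thought that carbon dioxide would not exist as such until those bonds were largely broken, and that this would make the extrusion demanding. The amide on C6 and the chlorine on C1 were expected to conjugate with the nascent diene and to ease the step, though a twist of the amide out of conjugation should limit that help. The forecaster concluded with a single figure for the barrier.

The forecaster reasoned that C4-O7 was the weaker bond and that developing conjugation at C1-C4 should assist its cleavage along with the strong new double bond to C5. C2-C5 was expected to break more reluctantly and to be the longer of the two at the transition state. Both bonds should be substantially stretched while carbon dioxide should still be strongly bent and bound, and the forecaster concluded that the transition state would sit centrally.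

Distances are the first thing to examine in the calculation. The optimised structures have C2-C5 measuring 1.52 Å at the reactant end of the path and C2-C5 measuring 1.79 Å at the transition state. The forecast of 2.25 Å for C2-C5 is 0.46 Å longer than the calculated value. The carbon-oxygen bond appears in the calculation as C4-O7 measuring 1.42 Å at the reactant end of the path and then as C4-O7 measuring 2.15 Å at the transition state. The forecast of 2.05 Å for C4-O7 is 0.10 Å shorter than the calculated value and counts as a hit.

Distance is one measure of how far a bond has come, and bond order is another. Charges are IAO charges and bond orders are Wiberg bond orders in the IAO basis, at B3LYP-D3(BJ)/def2-SVP. The transition state has a bond order of 0.59 for C2-C5 at the transition state and a bond order of 0.30 for C4-O7. Around the ring, the same structure shows a bond order of 1.29 for C2-C6, a bond order of 1.48 for C1-C4 and a bond order of 1.51 for O7-C5. The bond between the two substituted carbons appears with a bond order of 1.34 for C6-C1. C2-C5 stands at 40% of its change in bond order, and C4-O7 stands at 68% of its change in bond order. The two breaking bonds have made 54% of their change in bond order on average. Concerning the look of the transition state, the blind forecast that the transition state would be central holds: this is a central transition state. Along the path the bonds change in one stage, and along the path C4-O7 changes before C2-C5.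

Charges can be read across the carbon-oxygen bond as well. The oxygen end runs from O7 with a charge of -0.33 e at the reactant end of the path to O7 with a charge of -0.41 e at the transition state. The carbon end sets C4 with a charge of -0.05 e at the reactant end of the path beside C4 with a charge of -0.11 e at the transition state.

The energy of the step remains. What follows is free energy (harmonic, 1 M) at ωB97M-V/def2-TZVP on geometries from B3LYP-D3(BJ)/def2-SVP in the gas phase wherever nothing else is named, with each barrier counted from the minimum at the reactant end of the path. In the calculation, the step as a whole has a reaction energy in free energy (harmonic, 1 M) between the minima at the two ends of the path at ωB97M-V/def2-TZVP//B3LYP-D3(BJ)/def2-SVP in the gas phase that comes to -6.5 kcal/mol. From the same calculation, the step faces a barrier of 47.7 kcal/mol in free energy (harmonic, 1 M) above the minimum at the reactant end of the path at ωB97M-V/def2-TZVP//B3LYP-D3(BJ)/def2-SVP in the gas phase. The blind forecast of 38.0 kcal/mol for the barrier in free energy (harmonic, 1 M) above the minimum at the reactant end of the path at ωB97M-V/def2-TZVP//B3LYP-D3(BJ)/def2-SVP in the gas phase lies 9.7 kcal/mol under the calculated value.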